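I begin with the drawing. `C[C:3]1=[C:6](c2ccco2)[CH2:1][C:2](=[O:7])[CH2:8]1` is a five-membered ring ketone. C2 carries the carbonyl oxygen O7. C2 is flanked by two methylene carbons, C1 and C8. The ring double bond joins C3 and C6. C3 carries a methyl group, and C6 carries a 2-furyl group. C1 is bonded to C6, and C8 is bonded to C3.

Now the reaction, `C[C:3]1=[C:6](c2ccco2)[CH2:1][C:2](=[O:7])[CH2:8]1>>C[C:3]([C:6](c1ccco1)=[CH2:1])=[CH2:8].[C-:2]#[O+:7]`. I count the changes. Two bonds break: C1-C2 and C8-C2. C2 leaves with O7 as carbon monoxide, and C2-O7 rises to a triple bond. C1-C6 and C3-C8 rise to double bonds. C6-C3 drops to a single bond. The open chain that remains is a diene.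

Next, the one change. The partner is `C[C:3]1=[C:6](c2ncco2)[CH2:1][C:2](=[O:7])[CH2:8]1`, with an oxazol-2-yl group on C6. Everything else stays as drawn. I place the group exactly: it stands on C6, an atom of the ring double bond. C6 is next to C1, and C1 is bonded to the departing carbon C2.

From these structures, one would expect a 2-furyl group to donate into a neighbouring pi system. The oxazol-2-yl group would be a weaker donor, perhaps a mild acceptor. The forecaster reasoned that a donor on C6 would stabilise the transition state slightly. The forecaster judged the group remote from the breaking bonds. It expected the 2-furyl member to have the lower barrier by a slim margin, and the two barriers should count as about the same.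

Energies are given in electronic energy at ωB97M-V/def2-TZVP//B3LYP-D3(BJ)/def2-SVP in the gas phase, unless something else is named, and a barrier is counted from the reactant at its lowest located minimum. On the two barriers, the blind forecast that the two barriers would come out about the same does not hold: the barrier in electronic energy above the reactant at its lowest located minimum at ωB97M-V/def2-TZVP//B3LYP-D3(BJ)/def2-SVP in the gas phase for the oxazol-2-yl member, 58.6 kcal/mol, is lower than that for the 2-furyl member, 59.7 kcal/mol. The blind forecast of 0.5 kcal/mol for the gap between the two barriers in electronic energy above the reactant at its lowest located minimum at ωB97M-V/def2-TZVP//B3LYP-D3(BJ)/def2-SVP in the gas phase came out 0.6 kcal/mol too small. Setting the members side by side in the calculation, the barrier in electronic energy above the reactant at its lowest located minimum at ωB97M-V/def2-TZVP//B3LYP-D3(BJ)/def2-SVP in the gas phase of the 2-furyl member lies 1.1 kcal/mol above that of the oxazol-2-yl member.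

I turn to the saddle points. Charges are IAO charges and bond orders are Wiberg bond orders in the IAO basis, at B3LYP-D3(BJ)/def2-SVP. My question is the pair of breaking bonds, C1-C2 beside the substituted side of the ring and C8-C2 beside the methyl side. I take the 2-furyl member, then the oxazol-2-yl member. C8-C2 at the transition state of the 2-furyl member, 2.22 Å, is longer than C1-C2, 2.05 Å. C8-C2 at the transition state of the oxazol-2-yl member, 2.24 Å, is longer than C1-C2, 2.04 Å.

I compare the reacting atoms across the pair. The two members are about the same in the C1-C2 distance, the C8-C2 distance, the charge on C1, the charge on C8 and the charge on C2, all at the transition state. I locate the saddle point along the path. The transition state is central in both members.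

I go on to where the step ends, with the diene and carbon monoxide apart. The reaction energy in electronic energy between the separate, relaxed molecules of the two sides at ωB97M-V/def2-TZVP//B3LYP-D3(BJ)/def2-SVP in the gas phase for the oxazol-2-yl member, 29.1 kcal/mol, and that for the 2-furyl member, 28.6 kcal/mol, are about the same.

One pair of barriers remains, from the method that gave the geometries. The barrier in electronic energy above the reactant at its lowest located minimum at B3LYP-D3(BJ)/def2-SVP in the gas phase for the 2-furyl member, 58.1 kcal/mol, is higher than that for the oxazol-2-yl member, 56.8 kcal/mol.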